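`[H]/[N:8]=[C:1](/[CH:5]=[NH2+])[N:3]([C:4](=C)N)[CH2-:2]`

A: Start with the bonds. C5-C4 forms and C4-N3 breaks. That is the skeleton of the step that takes `[H]/[N:8]=[C:1](/[CH:5]=[NH2+])[N:3]([C:4](=C)N)[CH2-:2]` to `[H]/[N:8]=[C:1](/[CH:5](N)[C:4](=C)N)[N:3]=[CH2:2]`.

B: So the carbon C4, with its methylene and amino groups, leaves N3 and ends on C5. What happens around it?

A: Read the drawings. In the reactant C2 is a carbanion bound to N3, and C5 is the carbon of an iminium group. In the product both formal charges are gone. C2-N3 rises to a double bond. The nitrogen on C5 is now a plain amino group.

B: And C1 stays attached to C5, N3 and N8 throughout, so the migrating group moves across a three-atom bridge, from N3 over C1 to C5. Where were the geometries found?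

A: The saddle point and the minima on both sides were optimised at B3LYP-D3(BJ)/def2-SVP in the gas phase. Every other level is a single point on those structures.

B: Then the open questions are plain. How high is the barrier at the geometry's own level? What does leaving out the dispersion term do to it? What does the other level, with its own basis set, do to it?

A: One convention, so we speak the same language: unless something else is named, an energy here is an electronic energy at B3LYP-D3(BJ)/def2-SVP in the gas phase, and a barrier is counted from the minimum at the reactant end of the path.

B: Good. Shifts, then the barriers themselves.

A: Take the level closest in name to begin with: going from B3LYP-D3(BJ)/def2-SVP to B3LYP/def2-SVP//B3LYP-D3(BJ)/def2-SVP, in electronic energy in the gas phase, moves the barrier, counted from the minimum at the reactant end of the path, by 0.6 kcal/mol, which counts as about the same.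

B: And the second single point?

A: There, going from B3LYP-D3(BJ)/def2-SVP to ωB97M-V/def2-TZVP//B3LYP-D3(BJ)/def2-SVP, in electronic energy in the gas phase, lowers the barrier, counted from the minimum at the reactant end of the path, by 1.9 kcal/mol.

B: Now the barriers, same order of levels.

A: For this migration, on the geometries optimised at B3LYP-D3(BJ)/def2-SVP, the saddle point's and those of the minima on both sides, the barrier in electronic energy above the minimum at the reactant end of the path in the gas phase comes to 29.3 kcal/mol at B3LYP-D3(BJ)/def2-SVP, 29.8 kcal/mol at B3LYP/def2-SVP and 27.4 kcal/mol at ωB97M-V/def2-TZVP.

B: The product carries no formal charges. What of the reaction energy, level by level?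

A: The optimisation level itself yields a -42.5 kcal/mol reaction energy in electronic energy between the minima at the two ends of the path at B3LYP-D3(BJ)/def2-SVP in the gas phase.

B: With the dispersion term left out?

A: That single point comes to a -42.0 kcal/mol reaction energy in electronic energy between the minima at the two ends of the path at B3LYP/def2-SVP//B3LYP-D3(BJ)/def2-SVP in the gas phase.

B: And the remaining level?

A: It returns a -55.3 kcal/mol reaction energy in electronic energy between the minima at the two ends of the path at ωB97M-V/def2-TZVP//B3LYP-D3(BJ)/def2-SVP in the gas phase.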